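`CN(C)C(=O)C[C@:5]1([O:4]C)[N:3]=[N:1]1`

How far have the two ring bonds at C5 stretched by the time this molecule reaches the top of its step?

The reaction as drawn: `CN(C)C(=O)C[C@:5]1([O:4]C)[N:3]=[N:1]1>>CN(C)C(=O)C[C:5][O:4]C.[N:3]#[N:1]`.

As drawn, from left to right, this step is a loss of dinitrogen from a diazirine to a carbene.

Start with the drawing. The reactant holds a three-membered ring. Its atoms are C5, N3 and N1, with N3 and N1 joined by a double bond. Outside the ring, C5 carries two groups: the methoxy group through O4, and a methylene carbon that leads on to the dimethylamide group. Two bonds have to break, C5-N3 and C5-N1, and the drawing shows no new bond forming. On the right, N3-N1 is drawn as the triple bond of free dinitrogen. C5 keeps O4 and the methylene carbon as its two neighbours. O4-C5 is drawn single on both sides.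

So what is open? Do the two ring bonds at C5 go the same way? What do N3-N1 and O4-C5 do while the ring opens? Does C5 keep its charge?

The optimised reactant has a C5-N3 distance of 1.46 Å at the reactant end of the path and a C5-N1 distance of 1.46 Å. Now the top of the path, where the calculation has C5-N3 at 1.71 Å and C5-N1 at 2.00 Å at the transition state.

For how far each bond has come, a note on terms: the charges are IAO charges and the bond orders are of Wiberg's kind, in the IAO basis, at B3LYP-D3(BJ)/def2-SVP. Here the bond order of C5-N1 at the transition state, 0.53, is smaller than that of C5-N3, 0.68. C5-N3 stands at 28% of its change in bond order at the transition state, and C5-N1 stands at 44% of its change in bond order. On average the two breaking bonds stand at 36% of their change in bond order, and the transition state is early. Along the path the bonds change in one stage.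

On the other two bonds, the same structure has a bond order of 2.31 for N3-N1 at the transition state and a bond order of 1.25 for O4-C5. As for the charge, C5 carries 0.33 e on C5 at the reactant end of the path and 0.15 e on C5 at the transition state.

That leaves the energy: how high is the top, and where does the step end? For the convention, the level is M06-2X/def2-TZVP//B3LYP-D3(BJ)/def2-SVP in the gas phase and the energies are given in electronic energy, unless something else is named; a barrier is counted from the minimum at the reactant end of the path. The calculation gives a barrier of 31.2 kcal/mol in electronic energy above the minimum at the reactant end of the path at M06-2X/def2-TZVP//B3LYP-D3(BJ)/def2-SVP in the gas phase. The step ends with a reaction energy in electronic energy between the minima at the two ends of the path at M06-2X/def2-TZVP//B3LYP-D3(BJ)/def2-SVP in the gas phase that comes to -5.2 kcal/mol.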